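Which bonds have to be made and broken in `C1CC1[N+:1](=[CH2:6])[O-:5].C[C:9](C)=[N:4]C(F)(F)F>>C[C:9]1(C)[O:5][N:1](C2CC2)[CH2:6][N:4]1C(F)(F)F`? C6-N4 forms and O5-C9 forms, and these two new bonds close a ring of five atoms. C6-N1 drops to a single bond, and N4-C9 drops to a single bond. The step drawn here, read from left to right, is a 1,3-dipolar cycloaddition of a nitrone to an imine. Partner A is `[CH2:6]=[N+:1]([O-:5])C1CC1`, which bears N1, O5 and C6, and partner B is `C[C:9](C)=[N:4]C(F)(F)F`, which bears N4 and C9.

What stands next to the reacting atoms can be read off the drawing. C6 is a methylene end, N1 carries a cyclopropyl group, C9 carries two methyl groups and N4 carries the trifluoromethyl group. The drawing shows only the two ends of the path, and each open point has to be asked in turn. Does the path pause at an intermediate, with one new bond made and the other still open? The path has a single stage.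

A careful reader then wants the geometry of the saddle point. How long are the new bonds there? The optimised structure has lengths of 1.99 Å for C6-N4 and 1.93 Å for O5-C9 at the transition state, and its arrangement is endo. The ring closes with a C6-N4 distance of 1.46 Å at the product end of the path and an O5-C9 distance of 1.46 Å.

A distance is still a poor measure of bonding on its own terms, so how much bond do those lengths carry? The charges are IAO charges and the bond orders are of Wiberg's kind, in the IAO basis, at B3LYP-D3(BJ)/def2-SVP. The calculation assigns a bond order of 0.43 for C6-N4 at the transition state and a bond order of 0.45 for O5-C9. C6-N4 has made 44% of its change in bond order, and O5-C9 has made 50% of its change in bond order. What about the bonds that lose order? Here the structure carries a bond order of 1.38 for C6-N1, a bond order of 1.33 for N4-C9 and a bond order of 1.12 for N1-O5. Where, then, does this point lie between reactant and product? The saddle point is central.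

Which partner gives electrons? The frontier orbitals are the place to begin: the gap from the HOMO of partner B to the LUMO of partner A at B3LYP-D3(BJ)/def2-SVP, 7.0 eV, is larger than the gap from the HOMO of partner A to the LUMO of partner B at B3LYP-D3(BJ)/def2-SVP, 4.9 eV. That is only a comparison of separate molecules, and the charges at the saddle point have to be checked as well. Partner A has given up 0.09 e of charge at the transition state, and partner B has taken up 0.09 e of charge at the transition state. Where on partner A does the change appear? Its oxygen end shows -0.54 e on O5 at the reactant end of the path and -0.44 e on O5 at the transition state. Its methylene end shows -0.24 e on C6 at the reactant end of the path and -0.09 e on C6 at the transition state.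

Two questions remain: how high is the climb, and where does the step end? Energies are given in free energy (low modes after Grimme, 1 M) at ωB97M-V/def2-TZVP//B3LYP-D3(BJ)/def2-SVP in the gas phase and a barrier is counted from the complex of the two partners, unless something else is named. The calculation places the saddle point at a barrier of 19.1 kcal/mol above the complex of the two partners, in free energy (low modes after Grimme, 1 M) at ωB97M-V/def2-TZVP//B3LYP-D3(BJ)/def2-SVP in the gas phase. The step closes with a reaction energy that comes to -7.1 kcal/mol between the minima at the two ends of the path, in free energy (low modes after Grimme, 1 M) at ωB97M-V/def2-TZVP//B3LYP-D3(BJ)/def2-SVP in the gas phase.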